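Which bonds change in the step `O=C([O-])COc1ccc(cc1)-n1[n+]([O-:6])c2cc(ccc2n1)Cl.C[CH2:3][Br:1]>>C(=O)(COc1ccc(-n2[n+]([O:6][CH2:3]C)c3c(ccc(c3)Cl)n2)cc1)[O-].[Br-:1]`, what does its transition state look like, and how high is its barrier?

O6-C3 forms and C3-Br1 breaks, and every other bond of the substrate and of the bromoethane stays as drawn. In kind, the step is a halide displacement at carbon by an anion.

Now the groups at the reacting atoms. O6 carries a formal negative charge and is bonded to a ring nitrogen with a formal positive charge. That nitrogen belongs to a five-membered ring of three nitrogens and two carbons, and this ring is fused to a benzene ring bearing a chlorine. The ring nitrogen next to it bears a second benzene ring, and on the opposite side of that ring sits an ether oxygen, joined to a methylene group and a carboxylate group. C3 is a methylene carbon that bears a methyl group and Br1. In the products, O6 carries the ethyl group, the ring nitrogen keeps its positive charge, and Br1 is bromide.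

How far apart are O6 and C3 at the transition state, and how much has C3-Br1 stretched? The bromoethane has a C3-Br1 separation of 1.96 Å at the reactant end. The optimised saddle structure has lengths of 1.85 Å for O6-C3 and 2.62 Å for C3-Br1 at the saddle. As a reference for the new bond, the calculation shows O6-C3 measuring 1.49 Å at the path's product end.

How far has each bond changed? Here, the charges and the Wiberg bond orders come from GFN2-xTB. The same structure has an O6-C3 bond order of 0.48 at the saddle and a C3-Br1 bond order of 0.35.

Which partner gives electrons? The substrate has given up charge at the transition state. The bromoethane has taken up charge at the saddle point.

What is the barrier? OrbMol v2 (a neural network potential) supplied both geometries and energies. Here, barriers count from the complex of the two partners, as gas-phase electronic energy, if nothing else is said. The calculation shows a barrier of 30.9 kcal/mol. The path started from one starting conformer. The potential approximates ωB97M-V in def2-TZVPD.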